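Bonds to make and break in `C=C/[CH:1]=[N+:7](/C)[O-:2].c1coc(C[C:6]#[CH:5])n1>>C=C[C@H:1]1[N:7](C)[O:2][C:6](Cc2ncco2)=[CH:5]1`: C1-C5 and O2-C6 are new, and none is drawn as gone outright. As drawn, from left to right, this step is a 1,3-dipolar cycloaddition of a nitrone to an alkyne.

Left side, first molecule: the nitrone. C1 carries one hydrogen and a vinyl group and is double-bonded to N7. N7 holds the formal positive charge and a methyl group, and O2, attached to N7, holds the formal negative charge. Left side, second molecule: the alkyne. C5 is its end carbon and carries a hydrogen. C6 carries a methylene group, which links it to an oxazole ring at the ring carbon between oxygen and nitrogen.

Right side: one neutral molecule, with the formal charges on N7 and O2 gone. Its new ring has five members, in the order C1, N7, O2, C6, C5. C1-N7 drops to a single bond. C5-C6 is triple on the left and double on the right, which makes it the ring's one carbon-carbon double bond. C1 has become a stereocentre, drawn with a defined configuration, and it holds the vinyl group next to N7 in the ring. The methylene arm ends up on C6, the alkene carbon bonded to O2.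

The level is B3LYP-D3(BJ)/def2-SVP in the gas phase, for geometries and harmonic frequencies too; a reaction energy here is the product side's energy less the reactant side's, taken between the separate, relaxed molecules of the two sides; the class is one in which two molecules become one; 298.15 K, every species an ideal gas at 1 atm. The correction of this step is +16.6 kcal/mol: its reaction energy is -45.0 kcal/mol in electronic energy and -28.4 kcal/mol in free energy. The entropy term alone comes to +14.0 kcal/mol: the product is one molecule where two moved and turned freely, and that motion is now vibration; beside the entropy term stands +2.6 kcal/mol of zero-point energy and thermal enthalpy. Whatever the class, over 22,021 computed steps in which two molecules become one, the largest with 28 non-hydrogen atoms, around a median of +18.1 kcal/mol, four in five of the corrections lie from +16.1 kcal/mol to +19.7 kcal/mol; so a step of no known class is estimated by its electronic reaction energy plus 18.1 kcal/mol, with 2.0 kcal/mol as the margin. That count is mostly of cycloadditions, though, and a whole class of any kind can lie outside its margin, often at about 15 kcal/mol. Counting this class alone, 422 steps give a median correction of +16.9 kcal/mol, four in five between +15.4 kcal/mol and +18.3 kcal/mol; the step told here stands inside that range. For a further step of the class: add 16.9 kcal/mol to its electronic reaction energy to obtain the one in free energy; margin 1.5 kcal/mol, as far as that range reaches from the median; a margin here is on the correction alone, not on the reaction energy's own accuracy. For this step the count of molecules alone leads to -26.9 kcal/mol, the calculation to -28.4 kcal/mol: a gap of 1.5 kcal/mol, inside the count's margin of 2.0 kcal/mol. By the class's rule the estimate is -45.0 kcal/mol plus 16.9 kcal/mol, or -28.1 kcal/mol: a gap of 0.3 kcal/mol to the computed -28.4 kcal/mol, inside that rule's margin of 1.5 kcal/mol; of the two the class's rule lands nearer.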